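Reading `N#CC[N:3]=[N+:1]=[N-:5].COC(OC)[CH:9]=[CH2:7]>>COC(OC)[C@H:9]1[N:3](CC#N)[N:1]=[N:5][CH2:7]1`, the bonds to make are N3-C9 and N5-C7, and none is drawn as broken. The step drawn here, read from left to right, is a 1,3-dipolar cycloaddition of an azide to an alkene. On the left stands an azide, `N#CC[N:3]=[N+:1]=[N-:5]`: a chain of three nitrogens, N3, N1 and N5, with a formal plus charge on the middle atom N1 and a formal minus charge on the end atom N5. N3 carries a cyanomethyl group, a methylene bearing a cyano group, and N5 carries no substituent. The other molecule, `[CH2:7]=[CH:9]C(OC)OC`, is an alkene: C7 is a bare methylene end, and C9 carries one hydrogen and a dimethoxymethyl group, a carbon with two methoxy groups and one hydrogen on it. On the right, `COC(OC)[C@@H:9]1[CH2:7][N:5]=[N:1][N:3]1CC#N` is a neutral triazoline, a five-membered ring that runs N3, N1, N5, C7, C9 and back to N3. N3-N1 drops to a single bond, C9-C7 drops to a single bond, and the one double bond drawn in the ring is N1-N5. C9 is drawn as a stereocentre, with its hand specified. By reaction energy is meant the difference between the separate, relaxed molecules of the two sides; only the level of the energy changes: the geometries are those of B3LYP-D3(BJ)/def2-SVP; the comparison is of electronic energies in the gas phase. At M06-2X/def2-TZVP this step's reaction energy is -35.2 kcal/mol; at ωB97M-V/def2-TZVP it is -37.5 kcal/mol; that is a shift of -2.3 kcal/mol. In this class, with 636 steps counted, the shift has its median at -3.4 kcal/mol; -4.0 kcal/mol to -2.8 kcal/mol holds eight of ten; this step is among those counted and lies over that span. With a further step of this class in hand, the class's rule gives its reaction energy at ωB97M-V/def2-TZVP as the one at M06-2X/def2-TZVP less 3.4 kcal/mol, with a margin of 0.6 kcal/mol (how far the span above reaches from its median); such a margin covers the move from one level to the other and says nothing of the error left at the second. On this step: -35.2 kcal/mol less 3.4 kcal/mol gives -38.6 kcal/mol; the calculation at ωB97M-V/def2-TZVP has -37.5 kcal/mol, a gap of 1.1 kcal/mol, outside the margin.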